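Notes to self, starting from what's drawn: `N#Cc1ccc(C[N+:8]([B-:7](F)(F)[CH2:6][CH:5]=[CH2:9])=[CH2:4])cc1>>N#Cc1ccc(C[N:8]([B:7](F)F)[CH2:4][CH2:9][CH:5]=[CH2:6])cc1`. On the left, N8 carries a benzyl group whose ring bears a cyano group, plus B7 and the methylene end C4, joined to N8 by a double bond. B7 carries two fluorines and an allyl chain, bound through C6. Along that chain C5 comes next, and C9 is the far methylene end, double-bonded to C5. As drawn, N8 has a formal plus charge and B7 a formal minus charge. On the right both charges are gone. B7 still sits on N8 with its two fluorines, and the chain now hangs from C4 through C9.

So C9-C4 forms and C6-B7 breaks. C5-C6 rises to a double bond, C9-C5 drops to a single bond, and N8-C4 drops to a single bond. The step drawn here, read from left to right, is a transfer of the allyl group from boron to the imine carbon within the adduct of an allylborane with an imine, over a ring of six, giving an aminoborane.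

The saddle point and the minima on both sides were optimised at B3LYP-D3(BJ)/def2-SVP in the gas phase. At the saddle point the reacting atoms form a ring of six atoms, in a boat shape. Every other level here is a single point on those optimised structures.

Open questions: how high is the barrier, what is the energy of the whole step, and how far do these numbers differ from level to level?

Convention for these notes: unless something else is named, an energy here is an electronic energy at B3LYP-D3(BJ)/def2-SVP in the gas phase and a barrier is counted from the reactant at its lowest located minimum. Starting with the level of the optimisation, the calculation has a barrier of 10.9 kcal/mol at B3LYP-D3(BJ)/def2-SVP in the gas phase, in electronic energy, above the reactant at its lowest located minimum. Left to right, the step comes to a reaction energy of -25.4 kcal/mol at B3LYP-D3(BJ)/def2-SVP in the gas phase, in electronic energy, between the reactant and the product, each at its lowest located minimum.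

Next up is B3LYP/6-31G(d). Here the step has a barrier of 15.1 kcal/mol at B3LYP/6-31G(d)//B3LYP-D3(BJ)/def2-SVP in the gas phase, in electronic energy, above the reactant at its lowest located minimum. Its energy from end to end is a reaction energy of -24.2 kcal/mol at B3LYP/6-31G(d)//B3LYP-D3(BJ)/def2-SVP in the gas phase, in electronic energy, between the reactant and the product, each at its lowest located minimum. Against the level of the optimisation: in electronic energy in the gas phase, the change from B3LYP-D3(BJ)/def2-SVP to B3LYP/6-31G(d)//B3LYP-D3(BJ)/def2-SVP raises the barrier, counted from the reactant at its lowest located minimum, by 4.2 kcal/mol.

Then PBE0-D3(BJ)/def2-TZVP. The saddle point now lies at a barrier of 11.2 kcal/mol at PBE0-D3(BJ)/def2-TZVP//B3LYP-D3(BJ)/def2-SVP in the gas phase, in electronic energy, above the reactant at its lowest located minimum. For the whole step, the calculation has a reaction energy of -25.9 kcal/mol at PBE0-D3(BJ)/def2-TZVP//B3LYP-D3(BJ)/def2-SVP in the gas phase, in electronic energy, between the reactant and the product, each at its lowest located minimum. Against the level of the optimisation again: in electronic energy in the gas phase, the change from B3LYP-D3(BJ)/def2-SVP to PBE0-D3(BJ)/def2-TZVP//B3LYP-D3(BJ)/def2-SVP moves the barrier, counted from the reactant at its lowest located minimum, by 0.3 kcal/mol: the two values count as about the same.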